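`COC(OC)[C@@H:1]([C:4](C)=[O:8])[SiH:7](C)C>>COC(OC)/[CH:1]=[C:4](/C)[O:8][SiH:7](C)C`

`CCC[C@H:1]([C:4](C)=[O:8])[SiH:7](C)C>>CCC/[CH:1]=[C:4](/C)[O:8][SiH:7](C)C`

The two reactions shown share their class: either one, taken from left to right as drawn, is a 1,3-shift of a silyl group from carbon to oxygen.

Both members share the reacting atoms C1, C4, O8 and Si7. On each left-hand side stands a ketone: C4 carries a methyl group, a double bond to O8 and a single bond to C1. C1 carries one hydrogen and Si7, and Si7 carries one hydrogen and two methyl groups. On each right-hand side stands a silyl enol ether, in which Si7 is bound to O8, O8 to C4, and C4 to C1 by a double bond. Si7-O8 forms and Si7-C1 breaks. C1-C4 rises to a double bond, and C4-O8 drops to a single bond. C1 is a stereocentre on the left-hand side, drawn in one configuration; on the right-hand side it is a carbon of the double bond. The one group that is changed stands on C1. In the dimethoxymethyl member it is a carbon bearing one hydrogen and two methoxy groups; in the propyl member it is a straight chain of three carbons. On both sides of each reaction this group is attached directly to C1, an atom whose bonds change.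

Neither kind of energy has structures of its own: structures and harmonic frequencies are those of B3LYP-D3(BJ)/def2-SVP; a difference of 1.0 kcal/mol or less is too close to call; above that, the lower reaction energy is the more negative or less positive one; a reaction energy is, for both members, the difference between the reactant and the product, each at its lowest located minimum, left-hand side subtracted from right-hand side; the level B3LYP-D3(BJ)/def2-SVP and the gas phase are common to the four reaction energies; zero-point correction means adding, for each molecule, the energy that its harmonic vibrations keep at absolute zero.

Taken in electronic energy, the reaction energy is -6.8 kcal/mol in the dimethoxymethyl member's case and -8.8 kcal/mol in the propyl member's; the propyl member's reaction energy is the lower of the two, by 2.0 kcal/mol.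

In the zero-point-corrected energy the dimethoxymethyl member shows a reaction energy of -6.5 kcal/mol, the propyl member one of -8.6 kcal/mol: the propyl member is lower in reaction energy by 2.1 kcal/mol.

The propyl member's reaction energy less the dimethoxymethyl member's equals the energy of an exchange on paper, in which the propyl member's reaction runs forwards and the dimethoxymethyl member's backwards.

As the kind of energy changes, the dimethoxymethyl member's reaction energy shifts by +0.3 kcal/mol, the propyl member's by +0.2 kcal/mol; the difference reads -2.0 kcal/mol in electronic energy and -2.1 kcal/mol in the zero-point-corrected energy and so changes by 0.1 kcal/mol.

In this class, where 196 pairs of 185 reactions are counted, the median shift of a reaction energy is 0.2 kcal/mol in size, the median change of a difference 0.2 kcal/mol; eight in ten differences change by 0.4 kcal/mol or less; ranking is possible in electronic energy for 145 pairs: in the zero-point-corrected energy the ranking comes out the same in 143, opposite in none, too close to call in 2; this pair is part of that count.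

If the pair is a new one of this class, carry the difference in electronic energy over unchanged; eight times out of ten the difference in the zero-point-corrected energy lies within 0.4 kcal/mol of that; the lower member stays the lower in 143 of 145 pairs that can be ranked; here the difference is no steadier than a single reaction energy, whose median shift is 0.2 kcal/mol against 0.2 kcal/mol; the 0.4 kcal/mol reflects how the differences scatter, not how accurate the harmonic treatment is.

The rule, applied to this pair, misses by 0.1 kcal/mol, within the 0.4 kcal/mol allowed; in electronic energy as in the zero-point-corrected energy, the lower reaction energy belongs to the propyl member.

How often such an estimate holds was counted on some computed cases of the class; for further cases it may hold less often.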